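Let us begin with what the forecaster had in front of it: a drawing, the bonds that change, and the level and medium of the calculation. Energies, lengths and bond orders stayed hidden from it. We put the same drawing on our board: `c1ccc([C@@:6]23[C@H]4C[C@H]4[C@@H:4]([CH:7]=[N:9]2)[N:3]=[N:5]3)cc1>>c1ccc([C:6]2=[N:9][CH:7]=[CH:4][C@@H]3C[C@@H]32)cc1.[N:3]#[N:5]`. The step drawn here, read from left to right, is a retro-Diels-Alder loss of dinitrogen from the bicyclic adduct of an azine and an alkene.

Let us read the left side together. C6 carries the phenyl ring and is bonded to N9 and to N5. N5 is double-bonded to N3, and N3 is bonded to C4, so an azo bridge spans C6 and C4. C4 is bonded to C7, and C7 is double-bonded to N9, which puts an imine in the ring. Two further ring carbons, one joined to C6 and one to C4, belong to a fused cyclopropane.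

Now the right side. Two bonds break, C6-N5 and N3-C4, and the N5-N3 unit leaves as dinitrogen. In the ring product, C6-N9 rises to a double bond, C4-C7 rises to a double bond and C7-N9 drops to a single bond, while in the dinitrogen N5-N3 rises to a triple bond.

The forecaster expected a strongly exothermic step, driven by the very stable diatomic and by conjugation of the new alkene with the new imine. The forecaster reasoned that the phenyl ring should delocalise any partial radical or cationic character developing on C6. The imine at C7 should likewise stabilise radicaloid character at C4. The fused cyclopropane might conjugate with the incipient pi system at both bridgeheads. With that help at both ends, the saddle point should come early along the path. Both carbon-nitrogen bonds should then be only moderately stretched, with C6-N5 the longer of the pair. The forecaster concluded that the barrier should be low for a bond-breaking step.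

We clear a corner of the board and turn to the calculation. We start at one end of the path, where the optimised structure has C6-N5 measuring 1.57 Å at the reactant end of the path and N3-C4 measuring 1.55 Å.

At the saddle point we read C6-N5 measuring 1.76 Å at the transition state. The forecast of 2.05 Å for C6-N5 came out 0.29 Å too long. The other carbon-nitrogen bond comes in with N3-C4 measuring 1.71 Å. The forecast of 1.85 Å for N3-C4 came out 0.14 Å too long, which counts as a hit.

Lengths alone leave the bonding open, and for that we need one convention: bond orders are Wiberg bond orders in the IAO basis and charges are IAO charges, at B3LYP-D3(BJ)/def2-SVP. The saddle point has C6-N5 with a bond order of 0.65 at the transition state and N3-C4 with a bond order of 0.70. C6-N5 has made 25% of its change in bond order, and N3-C4 has made 21% of its change in bond order. On average the two breaking bonds stand at 23% of their change in bond order. As to the place of the saddle point along the path, the blind forecast that the transition state would be early holds: the saddle point is early.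

What about the relation between the two breaking bonds? At the transition state, C6-N5 and N3-C4 are about equally far along. Along the path C6-N5 and N3-C4 change together, and the calculation assigns a synchronicity of 0.92 at the transition state. The path has a single stage.

Around the ring, the saddle point has C6-N9 with a bond order of 1.16 at the transition state, C4-C7 with a bond order of 1.13 and C7-N9 with a bond order of 1.71. The departing nitrogen pair has N5-N3 with a bond order of 2.23.

That leaves the energies, and they need their own line on the board: what follows is electronic energy at ωB97M-V/def2-TZVP on geometries from B3LYP-D3(BJ)/def2-SVP in the gas phase wherever nothing else is named, with each barrier counted from the minimum at the reactant end of the path. The whole step comes out with a -47.3 kcal/mol reaction energy in electronic energy between the minima at the two ends of the path at ωB97M-V/def2-TZVP//B3LYP-D3(BJ)/def2-SVP in the gas phase. The climb to the saddle point comes out as a barrier of 3.7 kcal/mol in electronic energy above the minimum at the reactant end of the path at ωB97M-V/def2-TZVP//B3LYP-D3(BJ)/def2-SVP in the gas phase. The blind forecast of 20.0 kcal/mol for the barrier in electronic energy above the minimum at the reactant end of the path at ωB97M-V/def2-TZVP//B3LYP-D3(BJ)/def2-SVP in the gas phase came out 16.3 kcal/mol too high.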